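In `CC(C)(C)[CH2:4][C:3][N:5](C)C>>CC(C)(C)/[CH:4]=[CH:3]/[N:5](C)C`, the bond H4-C3 forms and the bond H4-C4 breaks. The step drawn here, read from left to right, is a 1,2-shift of hydrogen in a singlet carbene. In the reactant, C3 has only two neighbours, C4 and N5, and N5 carries two methyl groups. C4 carries the tert-butyl group and two hydrogens, one of them H4. In the product, the former H4 sits on C3, and C4 keeps one hydrogen. C4-C3 rises to a double bond. How high does the saddle point between these two structures stand? How far does that number move with the kind of energy, and how far with the level of theory?

An energy needs a stated convention: what follows is electronic energy at ωB97M-V/def2-TZVP on geometries from B3LYP-D3(BJ)/def2-SVP in the gas phase wherever nothing else is named, with each barrier counted from the reactant at its lowest located minimum. The passage of H4 from C4 to C3 meets a barrier of 32.0 kcal/mol in electronic energy above the reactant at its lowest located minimum at ωB97M-V/def2-TZVP//B3LYP-D3(BJ)/def2-SVP in the gas phase. Zero-point vibration enters first, giving a barrier of 29.4 kcal/mol in electronic energy with zero-point energy above the reactant at its lowest located minimum at ωB97M-V/def2-TZVP//B3LYP-D3(BJ)/def2-SVP in the gas phase. Thermal terms then bring a barrier of 29.3 kcal/mol in enthalpy above the reactant at its lowest located minimum at ωB97M-V/def2-TZVP//B3LYP-D3(BJ)/def2-SVP in the gas phase. The next rung of this ladder is a barrier of 29.8 kcal/mol in free energy (harmonic, 1 atm) above the reactant at its lowest located minimum at ωB97M-V/def2-TZVP//B3LYP-D3(BJ)/def2-SVP in the gas phase. A separate handling of the low modes gives a barrier of 29.5 kcal/mol in free energy (low modes after Grimme, 1 atm) above the reactant at its lowest located minimum at ωB97M-V/def2-TZVP//B3LYP-D3(BJ)/def2-SVP in the gas phase. The standard state of a free energy names the reference to which each species is referred, a fixed pressure for a gas and a fixed molar concentration for a dissolved species. Changing that reference gives a barrier of 29.8 kcal/mol in free energy (harmonic, 1 M) above the reactant at its lowest located minimum at ωB97M-V/def2-TZVP//B3LYP-D3(BJ)/def2-SVP in the gas phase. The companion value is a barrier of 29.5 kcal/mol in free energy (low modes after Grimme, 1 M) above the reactant at its lowest located minimum at ωB97M-V/def2-TZVP//B3LYP-D3(BJ)/def2-SVP in the gas phase. The level of the geometries has a ladder of its own, told in shifts. At its first rung, going from electronic energy to electronic energy with zero-point energy at B3LYP-D3(BJ)/def2-SVP in the gas phase lowers the barrier, counted from the reactant at its lowest located minimum, by 2.6 kcal/mol. At its last rung, going from electronic energy to free energy (low modes after Grimme, 1 M) at B3LYP-D3(BJ)/def2-SVP in the gas phase lowers the barrier, counted from the reactant at its lowest located minimum, by 2.5 kcal/mol.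

What does the method of the energy evaluation contribute? Keeping the structures of the saddle point and of the minima on both sides as B3LYP-D3(BJ)/def2-SVP gave them, the barrier in electronic energy above the reactant at its lowest located minimum in the gas phase is 29.9 kcal/mol at B3LYP-D3(BJ)/def2-SVP, 31.6 kcal/mol at B3LYP-D3(BJ)/def2-TZVP, 31.8 kcal/mol at M06-2X/6-311+G(d,p), 29.4 kcal/mol at PBE0-D3(BJ)/def2-TZVP and 32.0 kcal/mol at ωB97M-V/def2-TZVP. Taking these levels in turn, set against B3LYP-D3(BJ)/def2-SVP, B3LYP-D3(BJ)/def2-TZVP//B3LYP-D3(BJ)/def2-SVP raises the barrier, counted from the reactant at its lowest located minimum, by 1.7 kcal/mol, both in electronic energy in the gas phase. For the second of them, set against B3LYP-D3(BJ)/def2-SVP, M06-2X/6-311+G(d,p)//B3LYP-D3(BJ)/def2-SVP raises the barrier, counted from the reactant at its lowest located minimum, by 1.9 kcal/mol, both in electronic energy in the gas phase. For the third, set against B3LYP-D3(BJ)/def2-SVP, PBE0-D3(BJ)/def2-TZVP//B3LYP-D3(BJ)/def2-SVP moves the barrier, counted from the reactant at its lowest located minimum, by 0.5 kcal/mol, which counts as about the same, both in electronic energy in the gas phase.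

The step ends with a -33.2 kcal/mol reaction energy in electronic energy between the minima at the two ends of the path at B3LYP-D3(BJ)/def2-SVP in the gas phase. The path has a -29.4 kcal/mol reaction energy in electronic energy between the minima at the two ends of the path at ωB97M-V/def2-TZVP//B3LYP-D3(BJ)/def2-SVP in the gas phase.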